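How high is the barrier when one ring of this molecule swings past the other? Here is the drawing: `c1c(N(C)C)c[c:1]([Cl:6])[c:7]([cH:2]1)-[c:4]1[c:8]([C:9]#N)cc(CN(C(C2CCCCC2)=O)c2cccc(c2)/C=C/C(OC)=O)c[cH:10]1`. The moving part is the bond C7-C4, which joins a benzene ring carrying the dimethylamino group to a benzene ring carrying the cyano group. Behind coordinates and energies stands OrbMol v2 (a neural network potential). Para to C4, a methylene carbon leads to an amide nitrogen, which also holds a cyclohexane carbonyl and a benzene ring bearing an unsaturated methyl ester chain. What happens here is a rotation about the bond that joins two aromatic rings, by way of the flat form. of the four atoms beside the axis, C1 bears a chlorine, C2 bears a hydrogen, C8 bears a cyano group and C10 bears a hydrogen. At the top of the barrier C1 faces C10 and C2 faces C8. A second flat form, C1 beside C8, was left out.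

The forecaster, seeing only the drawing and the motion, noted that this passage set the chlorine against one hydrogen and the cyano against the other, and judged it the easier route through the plane, because the substituents never confronted each other. It ranked the chlorine against the hydrogen on C10 as the larger clash, and took the cyano, slim at its attached carbon, to cost less without being free. It reasoned that in-plane bending, a longer central bond and some puckering would ease both, keeping the barrier moderate. It then treated the dimethylamino group and the cyano group as a donor and acceptor pair that gained some conjugation in the flat form, trimming the barrier a little. The distant amide, ester and cyclohexane parts it set aside, apart from faint dispersion effects in the gas phase. At the start it pictured the ortho substituents pushing the rings well away from one plane while conjugation held them back from a perpendicular arrangement, and it settled on a wide twist and a moderate barrier.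

Now the calculation. The zero is the starting form, in gas-phase electronic energy, save where noted. The path crosses a saddle point 12.1 kcal/mol above the start in electronic energy. The barrier comes from a single starting conformer. On the barrier in electronic energy the forecaster offered 7.5 kcal/mol, which is 4.6 kcal/mol too low. Thermal terms give 13.2 kcal/mol as the free energy of activation at 298 K (Grimme's treatment of low modes). The end lies 2.1 kcal/mol above the start in electronic energy. In free energy at 298 K the end lies at 2.6 kcal/mol against the start. The same saddle also carries a barrier of 10.0 kcal/mol in electronic energy for the way back. The potential mimics ωB97M-V with def2-TZVPD.

Next, the geometry. At the top of the barrier the twist of one ring against the other comes to 2°; it is about 55° in the starting form and about 45° in the final form. On the twist at the start the forecaster named 60°, which is about 5° too wide. At the top of the barrier, where C1 meets C10, Cl6···H10 is down to 2.22 Å. Where C2 passes C8, the nearest approach is H2···C9 at 2.05 Å. The torsion angle C1-C7-C4-C8 is -175° at the top of the barrier. C7-C4 moves from 1.48 Å in the starting form to 1.50 Å at the top of the barrier and to 1.48 Å in the final form. The angle C7-C4-C10 reads 122° at the top of the barrier, against 121° in the starting form and 122° in the final form.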